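Student: Which bonds have to be made and broken in `C[C:9]([CH3:4])=[CH:2][N-:1][N+:7]#[C:5]C(F)(F)F>>C[C:9](=[CH2:4])/[CH:2]=[N:1]\[N:7]=[CH:5]\C(F)(F)F`?

Tutor: H4-C5 has to be made and H4-C4 has to be broken. The step drawn here, read from left to right, is a [1,6] shift of hydrogen from a methyl group, cis to the dipole on the far carbon of the vinyl group, to the nitrile carbon of an N-vinyl nitrile imine, giving an azine. This shift is one of two rival steps of this nitrile imine, and this calculation does not show it to beat the other, ring closure to a 4H-pyrazole.

The reactant is a nitrile imine. Its chain runs from C5 through N7 and N1 to C2, with a triple bond from C5 to N7, a positive formal charge on N7 and a negative formal charge on N1. C2 bears one hydrogen and is double-bonded to C9. C9 carries two methyl groups, and C4 is the carbon of one of them, with H4 among its three hydrogens. C5 carries a trifluoromethyl group and no hydrogen. In the product, an azine, C5 bears the former H4 beside that trifluoromethyl group, and the bond from C5 to N7 is a double bond. C4 keeps two hydrogens and stands as a methylene end. C4-C9 rises to a double bond, C2-N1 rises to a double bond, and C9-C2 drops to a single bond. The product carries no formal charge.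

The level is B3LYP-D3(BJ)/def2-SVP throughout, and the kind of energy is electronic; the structures are the gas-phase ones throughout, and a solvent model is laid on them in single-point calculations; each barrier stands above the reactant at its lowest located minimum. This step's barrier is 25.6 kcal/mol in the gas phase and 25.3 kcal/mol in a conductor-like polarizable continuum model of toluene, a shift of -0.3 kcal/mol with the change of medium. With 99 steps of this class counted, the barrier shifts by a median of -0.3 kcal/mol, in eight of ten steps by -0.5 kcal/mol to -0.1 kcal/mol; this step, itself counted, lies within that span. With a further step of the class in view, its barrier in the gas phase less 0.3 kcal/mol stands for the one in the conductor-like model of toluene; the margin on that is 0.2 kcal/mol, the span's greatest distance from the median; such a margin leaves the continuum model's own error aside; more than half of the median shift is margin here (0.2 kcal/mol of 0.3 kcal/mol): the direction carries to a further step, the size much less so. Put to this step, the rule gives 25.6 kcal/mol less 0.3 kcal/mol, or 25.3 kcal/mol: to the tenth the barrier computed in the conductor-like model of toluene; with nothing taken off the gap would be 0.3 kcal/mol.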